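Let us read the reactant `C[C:2]1(O)[NH:6][CH:3]1[OH:5]` as it is drawn. It holds a three-membered ring made of C2, C3 and N6. C2 carries a methyl group and a hydroxyl group. C3 carries one hydrogen and the hydroxyl oxygen O5. N6 carries one hydrogen. In the product `[H]/[N:6]=[CH:3]/[C:2](C)(O)[OH:5]` the ring is gone. C2 now bears the methyl group and two hydroxyl groups, one of them O5, and next to it stands an imine unit of C3 and N6.

Setting the two drawings side by side, we can name the changes. C2-N6 breaks. C3-O5 breaks. C2-O5 forms. C3-N6 rises to a double bond. The four reacting atoms are C2, C3, O5 and N6, and at the transition state they form a ring of four atoms.

What would one say from the drawings alone? The forecaster reasoned that C2 would turn cation-like as its bond to nitrogen stretches. It thought that the methyl group and the oxygen on C2 should support such a centre. The forecaster pictured O5 as drawn toward that carbon, and it reasoned that the nitrogen lone pair would feed into C3 in exchange. It expected the ring bond to be stretched a good deal at the saddle point, since the two atoms are only a nonbonded contact in the product. The forecaster argued that the new bond to O5 should remain long and only partly made, because the oxygen would move only once the electron-poor centre has developed. The ring bond was therefore expected to be the further along of the two. For the barrier, the forecaster reasoned that separating charge without a solvent should cost a lot, though opening the small ring should help.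

The saddle point and the energies are the RGD1 data set's: electronic energies at B3LYP-D3/TZVP in the gas phase, each side as the set optimised it. The set assigned the saddle point to this reaction with a trained classifier and reports no path followed from it at a DFT level. Bond orders (Wiberg, IAO basis) and IAO charges are ours, at B3LYP-D3(BJ)/def2-SVP on the set's geometries. The set lists the step the other way round, so the barrier at the set's level is counted from the set's energies of the saddle point and of the side told here as the reactant.

Now we look at the geometry of the saddle point, which has C2-N6 at 2.28 Å and C3-O5 at 1.67 Å and C2-O5 at 2.23 Å at the transition state. For the ring bond, the forecast of 2.20 Å for C2-N6 is 0.08 Å shorter than the calculated value and counts as a hit. The forecast of 2.00 Å for C2-O5 is 0.23 Å shorter than the calculated value.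

How far has each bond come in bond order? We find that C2-N6 has made 83% of its change in bond order, and C3-O5 has made 43% of its change in bond order. Comparing the breaking ring bond with the forming one: the forecast that C2-N6 would be further along than C2-O5 at the transition state holds: at the transition state, C2-O5 is less advanced than C2-N6; by the shares of their change, 83% for C2-N6 and 18% for C2-O5. The imine bond in the making shows a bond order of 1.39 for C3-N6. Over the whole set, the three forming and breaking bonds have made 48% of their change in bond order on average, and this is a central transition state.

How high is the climb? The calculation gives a barrier above the reactant that comes to 45.8 kcal/mol. On that height, the blind forecast of 40.0 kcal/mol for the barrier lies 5.8 kcal/mol under the calculated value. The two sides are separated by a -19.3 kcal/mol reaction energy. For the way back we have a reverse barrier of 65.1 kcal/mol above the product.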